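Start with what the forecaster could see, and what not. It had the two drawn molecules, the product, the list of bonds that change and the question asked of it. It had no number from any calculation. You are in the same position for the next few minutes, so look at the drawings with me.

The whole change is `Br[C:2]#[N+:7][O-:8].COC(=O)[C:9](F)=[CH2:3]>>COC(=O)[C@:9]1(F)[O:8][N:7]=[C:2](Br)[CH2:3]1`. To fix the names, partner A is `[O-:8][N+:7]#[C:2]Br`, which bears C2, N7 and O8, and partner B is `[CH2:3]=[C:9](F)C(=O)OC`, which bears C3 and C9. What has to happen? C2-C3 forms and O8-C9 forms, and that closes the ring of the product `COC(=O)[C@@:9]1(F)[CH2:3][C:2](Br)=[N:7][O:8]1`. C3 is a methylene end. C9 carries the fluorine and the ester group. At the saddle point the reacting atoms make a ring of five atoms, and the path studied is the one with the ester carbonyl group s-cis to the reacting double bond.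

How did the forecaster get from there to a barrier? The forecaster reasoned that the ester group should pull down the empty orbital of the alkene. It thought that the bromine would pull down the frontier orbitals of the other molecule as well. With both molecules short of electrons in the forecaster's view, the barrier should lie somewhat over the smallest values for additions of this type.

And the geometry? The forecaster expected the carbon-carbon contact to the methylene end to be the shorter of the two. It expected the carbon-oxygen contact to the substituted carbon to be the longer one. The forecaster argued that additions of this type should have saddle points that look like the starting molecules, with both new bonds still stretched. Its guess for the position of the transition state would therefore be early.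

Now to the calculation, and geometry comes before energy. Where do the two contacts stand? The optimised saddle point has C2-C3 measuring 2.22 Å at the transition state. On this carbon-carbon contact, the forecast of 2.20 Å for C2-C3 is 0.02 Å shorter than the calculated value and counts as a hit. The other contact appears as O8-C9 measuring 2.49 Å. The forecast of 2.42 Å for O8-C9 is 0.07 Å shorter than the calculated value and counts as a hit. For scale, the finished ring has C2-C3 measuring 1.50 Å at the product end of the path and O8-C9 measuring 1.42 Å.

Lengths are one way of looking at the saddle point; bond orders are another. A word on definitions: charges are IAO charges and bond orders are Wiberg bond orders in the IAO basis, at B3LYP-D3(BJ)/def2-SVP. How much bonding is there across the two contacts? In the calculation, the bond order of C2-C3 at the transition state, 0.28, is larger than that of O8-C9, 0.14. Counted against the product, on average the two forming bonds stand at 21% of their change in bond order at the transition state. Turning to where the saddle point sits on the path: the blind forecast that the transition state would be early holds: the saddle point is early.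

You may also ask what each molecule pays to reach this geometry. First the convention for every energy that comes now: barriers are counted from the separated molecules; unless something else is named they are given in electronic energy, in the gas phase, at ωB97M-V/def2-TZVP//B3LYP-D3(BJ)/def2-SVP. On the cost of deformation, the electronic distortion energy of partner B at B3LYP-D3(BJ)/def2-SVP in the gas phase, 2.9 kcal/mol, is smaller than that of partner A, 13.0 kcal/mol. Against this stands an electronic interaction energy of -12.1 kcal/mol between the two distorted partners at the transition state at B3LYP-D3(BJ)/def2-SVP in the gas phase.

What is the height of the climb? At the level of the geometry itself you find a 3.7 kcal/mol barrier in electronic energy above the separated molecules at B3LYP-D3(BJ)/def2-SVP in the gas phase. The refined single-point energy yields an 8.9 kcal/mol barrier in electronic energy above the separated molecules at ωB97M-V/def2-TZVP//B3LYP-D3(BJ)/def2-SVP in the gas phase. As for the height, the blind forecast of 14.5 kcal/mol for the barrier in electronic energy above the separated molecules at ωB97M-V/def2-TZVP//B3LYP-D3(BJ)/def2-SVP in the gas phase lies 5.6 kcal/mol over the calculated value.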